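Question: which bonds change in `[CH:5]#[N+:8][CH2-:3].C[C:1](C(F)(F)F)=[CH2:4]>>C[C@:1]1(C(F)(F)F)[CH:5]=[N:8][CH2:3][CH2:4]1`, and what stands at the reacting atoms? The step drawn here, read from left to right, is a 1,3-dipolar cycloaddition of a nitrile ylide to an alkene. The bonds to be made are C5-C1 and C3-C4, and none is drawn as broken outright, while C1-C4 drops to a single bond. The carbon-nitrogen triple bond of the nitrile ylide `[CH:5]#[N+:8][CH2-:3]` appears as a double bond in the product. In that ylide, C5 is a terminal carbon carrying one hydrogen, N8 bears the formal positive charge, and C3 is a methylene end bearing the formal negative charge. In the alkene `[CH2:4]=[C:1](C)C(F)(F)F`, C4 is a terminal methylene carbon, and C1 carries a methyl group and a trifluoromethyl group. The product `C[C@:1]1(C(F)(F)F)[CH:5]=[N:8][CH2:3][CH2:4]1` is a five-membered ring of C1, C5, N8, C3 and C4, and it carries no formal charges. C1 is its stereocentre, drawn as one configuration, and holds the methyl group, the trifluoromethyl group, C5 and C4. The zero of every barrier is the separated molecules; no structure was relaxed in a solvent model: each such model acts on the gas-phase geometries as they are; all barriers rest on electronic energies from B3LYP-D3(BJ)/def2-SVP. In the gas phase this step's barrier is 2.5 kcal/mol; in a conductor-like polarizable continuum model of acetonitrile it is 4.0 kcal/mol, a shift of +1.5 kcal/mol with the change of medium. With 166 steps of this class counted, the median shift of the barrier is +1.8 kcal/mol; eight of ten lie between +0.8 kcal/mol and +2.7 kcal/mol; this step is one of the counted; it lies within that span. If a further step of this class is in question, add 1.8 kcal/mol to the value in the gas phase, and the result estimates that step's barrier in the conductor-like model of acetonitrile, in most cases within 1.0 kcal/mol, the farthest that the span runs from its median; the margin speaks of the shift alone and leaves open whether the continuum model is right; more than half of the median shift is margin here (1.0 kcal/mol of 1.8 kcal/mol): the direction carries to a further step, the size much less so. Taking this step as the case, 2.5 kcal/mol plus 1.8 kcal/mol is 4.3 kcal/mol; the calculation in the conductor-like model of acetonitrile gives 4.0 kcal/mol; the two lie 0.3 kcal/mol apart, inside the margin; with nothing added the gap would be 1.5 kcal/mol.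

How often such an estimate holds was counted on some computed cases of the class; for further cases it may hold less often.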